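In `CC(C)/[CH:8]=[S+:7]/[O-:5].CN(C)C(=O)[CH:1]=[CH2:9]>>CC(C)[C@H:8]1[S:7][O:5][C@H:1](C(=O)N(C)C)[CH2:9]1`, C8-C9 forms, O5-C1 forms, and C8-S7 and C9-C1 each drop to a single bond. The step drawn here, read from left to right, is a 1,3-dipolar cycloaddition of a sulfine (a thiocarbonyl oxide) to an alkene.

One partner, `CC(C)/[CH:8]=[S+:7]/[O-:5]`, carries an isopropyl group and one hydrogen on C8. C8 is doubly bonded to S7, which bears a formal plus charge, and S7 is singly bonded to O5, which bears a formal minus charge. The three atoms C8, S7 and O5 thus make a chain with carbon at one end and oxygen at the other.

The other partner, `[CH2:9]=[CH:1]C(=O)N(C)C`, is a terminal alkene. Its C1 bears one hydrogen and the dimethylamide group, attached through the carbonyl carbon, and its C9 is a methylene end with two hydrogens. The amide nitrogen carries two methyl groups.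

The pairing as drawn joins the methylene end C9 to C8, and the amide-bearing C1 to O5. The product, `CC(C)[C@@H:8]1[CH2:9][C@@H:1](C(=O)N(C)C)[O:5][S:7]1`, is a neutral five-membered ring of C8, S7, O5, C1 and C9, with sulfur and oxygen as neighbours and no formal charges left. C8 now bears the isopropyl group and one hydrogen, C1 the dimethylamide group and one hydrogen, and both are drawn as stereocentres.

At the saddle point between the two sides, the reacting atoms form a ring of five, and the calculation describes the arrangement as exo, with the amide carbonyl group s-cis to the reacting C9-C1 double bond.

Both barriers are electronic energies in the gas phase, counted from the complex of the two partners, on geometries from B3LYP-D3(BJ)/def2-SVP. The two molecules first bind to a complex that lies 12.9 kcal/mol below them at B3LYP-D3(BJ)/def2-SVP; from the separated molecules the saddle point stands at 1.2 kcal/mol: the barriers here count from the complex, where the climb starts. The depth of the complex is no sharp number here: in a double-zeta basis close partners borrow each other's basis functions, and that lowers both the complex and the transition state by a few kcal/mol against the separated molecules. 14.1 kcal/mol at B3LYP-D3(BJ)/def2-SVP, 22.3 kcal/mol at ωB97M-V/def2-TZVP: this step's barrier moves by +8.2 kcal/mol between the two. Its class, 450 steps computed alike, has a median of +8.0 kcal/mol for that change, with eight of ten from +7.0 kcal/mol to +8.9 kcal/mol: this step lies inside that span. Add the class's median to a barrier at B3LYP-D3(BJ)/def2-SVP: in eight of ten or more of these steps the sum lay within 1.0 kcal/mol of the barrier at ωB97M-V/def2-TZVP; on a next step of the class allow for as much. On this step itself 14.1 kcal/mol with the median added gives 22.1 kcal/mol, 0.2 kcal/mol from the 22.3 kcal/mol at ωB97M-V/def2-TZVP: within that allowance; without the median added the miss is 8.2 kcal/mol; this step is itself among the 450 steps counted.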